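Which bonds have to be made and broken in `CC(C)O[C-:9]([CH:8]=[CH2:6])[N+:1]#[C:7]C>>CC(C)O[C:9]1=[CH:8][CH2:6][C:7](C)=[N:1]1`, and what margin belongs on a further step of this class?

The step drawn here, read from left to right, is a 1,5-electrocyclisation of a C-vinyl nitrile ylide.

The one bond to be made is C7-C6, between the nitrile carbon of the ylide and the methylene end of its vinyl group. No pair of atoms joined on the left stands apart on the right, so no bond is broken outright, and the other changes are changes of bond order. C8-C6 drops to a single bond, and C9-C8 rises to a double bond. The nitrogen-carbon triple bond of the left side appears as a double bond on the right.

The reactant is an open-chain ylide with a negative formal charge on C9 and a positive formal charge on N1. C9 is bonded to N1, to the vinyl carbon C8 and to the oxygen of an isopropoxy group, and C7 bears a methyl group. C6 carries two hydrogens, C8 one.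

The product is a neutral five-membered ring with one nitrogen. In it, N1 links C9 to C7, and C6 is a ring methylene between C8 and C7. C7 is now an imine carbon, and C9, with the isopropoxy oxygen on it, is an enol ether carbon.

The energies are electronic, in the gas phase; one set of geometries, optimised at B3LYP-D3(BJ)/def2-SVP, serves both levels; a reaction energy is the difference between the reactant and the product, each at its lowest located minimum. The reaction energy of this step is -49.5 kcal/mol at M06-2X/def2-TZVP, -52.6 kcal/mol at ωB97M-V/def2-TZVP; the shift is -3.1 kcal/mol. Within the class, over 99 counted steps, the shift has a median of -3.9 kcal/mol, eight of ten from -4.2 kcal/mol to -3.2 kcal/mol; among those counted, this step lies over that span. With a further step of this class in hand, its reaction energy at M06-2X/def2-TZVP less 3.9 kcal/mol stands for the one at ωB97M-V/def2-TZVP, with a margin of 0.7 kcal/mol, as far as that span reaches from the median; it is the shift's spread that the margin measures: how near either level comes to the true value is another matter. On this step: -49.5 kcal/mol less 3.9 kcal/mol gives -53.4 kcal/mol; the calculation at ωB97M-V/def2-TZVP has -52.6 kcal/mol, 0.8 kcal/mol away, outside the margin.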